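Question: for the shift of a hydroxyl group in `C/C(=C\N)C(O)O` to give `C/C(=C\O)[C@H](N)O`, what would one foresee from the structures alone, and what does the calculation give for the geometry of the transition state, for its position on the path and for the barrier?

The forecaster could see the two drawn structures, the list of bonds that change, and the method and medium that were going to be used. It saw no energy, no length and no bond order. With labels the step is `C/[C:3](=[CH:9]\N)[CH:7](O)[OH:4]>>C/[C:3]([C@H:9](N)[OH:4])=[CH:7]\O`. The drawn structures say this much. C7 carries two hydroxyl groups in the reactant, and one of them is O4. C9 is the end of the double bond that bears the amino group, and C3, with its methyl group, stands between C7 and C9. In the product O4 sits on C9, next to the amino group. C9-O4 forms and C7-O4 breaks. C3-C9 drops to a single bond, and C7-C3 rises to a double bond. The reacting atoms C7, C3, C9 and O4 form a ring of four atoms at the transition state.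

From this the forecaster reasoned that one oxygen taking part in both changing bonds would have to bridge the three carbons. It pictured the carbon skeleton as allyl-like there. The forecaster argued that a migrating oxygen could not overlap well with both ends at once, so a shift of this kind should be hard. Two groups were thought to ease it. The hydroxyl group that stays on C7 was expected to donate into that carbon as O4 leaves. The amino group was expected to push electron density toward C9, so that this carbon would take up the oxygen readily, but that premise is mistaken: an enamine's nitrogen enriches the far carbon, here C3, and added density would not make C9 a better acceptor. The forecaster judged that this help would bring the barrier down from that of an unassisted shift. It also reasoned that charge separation would go unsupported in a medium free of solvent, so the barrier should stay high. For the geometry, both contacts of O4 were expected to be long. The forecaster thought that the donor on C7 would keep some grip on the oxygen (probably a mistake, as such a donor tends to loosen the bond to a leaving group), so the breaking bond should be a little shorter than the forming one. The forecaster assumed that the two sides would lie close in energy, and it concluded that the transition state should be central.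

Now the calculation, beginning with the geometry. The bond that breaks starts with C7-O4 measuring 1.40 Å at the reactant end of the path. The optimised saddle point has C7-O4 measuring 2.20 Å at the transition state. For this breaking bond, the forecast of 1.98 Å for C7-O4 came out 0.22 Å too short. The other contact of O4 appears there as C9-O4 measuring 2.21 Å, and the bond ends with C9-O4 measuring 1.42 Å at the product end of the path. The blind forecast of 2.06 Å for C9-O4 at the transition state came out 0.15 Å too short, which counts as a hit.

The next question is how far the bonds have come at that point. A word on the measures used: bond orders are Wiberg bond orders in the IAO basis and charges are IAO charges, at B3LYP-D3(BJ)/def2-SVP. On that scale C7-O4 stands at 71% of its change in bond order at the transition state, while C9-O4 stands at 30% of its change in bond order. Over both bonds, the two forming and breaking bonds have made 50% of their change in bond order on average. As to where the saddle point lies on the path, the blind forecast that the transition state would be central holds: this is a central transition state.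

What remains is the height of the saddle point. For the energies, what follows is electronic energy at ωB97M-V/def2-TZVP on geometries from B3LYP-D3(BJ)/def2-SVP in the gas phase wherever nothing else is named, with each barrier counted from the minimum at the reactant end of the path. The two ends of the path are separated by a reaction energy in electronic energy between the minima at the two ends of the path at ωB97M-V/def2-TZVP//B3LYP-D3(BJ)/def2-SVP in the gas phase that comes to 5.6 kcal/mol. At this level the two sides lie further apart in energy than the forecaster had assumed. The climb to the four-membered arrangement comes out as a barrier of 56.6 kcal/mol in electronic energy above the minimum at the reactant end of the path at ωB97M-V/def2-TZVP//B3LYP-D3(BJ)/def2-SVP in the gas phase. On the height, the blind forecast of 36.0 kcal/mol for the barrier in electronic energy above the minimum at the reactant end of the path at ωB97M-V/def2-TZVP//B3LYP-D3(BJ)/def2-SVP in the gas phase came out 20.6 kcal/mol too low.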